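`Cl[C:5]#[N+:4][O-:2].CC(=O)[C:8]1=[CH:7]C(=O)C=CC1=O`

Notes to self on the chloro nitrile oxide plus acetyl quinone cycloaddition. The ring in which everything happens has five atoms: O2, N4 and C5 from one partner, C7 and C8 from the other. The three-atom partner is `Cl[C:5]#[N+:4][O-:2]`: C5 carries the chlorine and is drawn with a triple bond to N4, N4 has the formal positive charge, and O2 has the formal negative charge. The two-atom partner is `CC(=O)[C:8]1=[CH:7]C(=O)C=CC1=O`: C8 is the ring carbon that bears the acetyl group, C7 is its neighbour with one hydrogen, and the two are drawn with a double bond. The six-membered ring of that molecule also holds two carbonyl groups and a second carbon-carbon double bond, which takes no part.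

The product is `CC(=O)[C@@:8]12C(=O)C=CC(=O)[C@@H:7]1[C:5](Cl)=[N:4][O:2]2`. Reading the drawings against each other: C5-C7 forms and O2-C8 forms, which closes a five-membered ring fused to the six-membered one. C7-C8 drops to a single bond. C5-N4 goes from a drawn triple bond to a drawn double bond. C8 ends up with four non-hydrogen neighbours: the acetyl carbon, a ring carbonyl carbon, C7 and O2. C7 keeps its hydrogen.

Questions to carry along the path. How high is the barrier? Where on the path does the transition state lie? Do the two new bonds change together or one after the other?

Conventions, so I do not mix them up later: the charges are IAO charges and the bond orders are of Wiberg's kind, in the IAO basis. For the energies, what follows is electronic energy at B3LYP-D3(BJ)/def2-SVP in the gas phase wherever nothing else is named, with each barrier counted from the complex of the two partners.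

Start at the reactant end and look at the two gaps that have to close, carbon to carbon and oxygen to carbon. In the calculation, at 3% of the stretch of the path in which the bonds change the electronic energy at B3LYP-D3(BJ)/def2-SVP in the gas phase is 3.4 kcal/mol above the complex of the two partners, with C5-C7 at 2.52 Å (bond order 0.08), O2-C8 at 2.59 Å (0.05).

Next thing to look for is the top of the energy profile, watching the same two distances and their bond orders. The location comes out plainly: the transition state lies at 27% of the stretch of the path in which the bonds change. Right there, at 27% of the stretch of the path in which the bonds change the electronic energy at B3LYP-D3(BJ)/def2-SVP in the gas phase is 6.2 kcal/mol above the complex of the two partners, with C5-C7 at 2.20 Å (bond order 0.27), O2-C8 at 2.40 Å (0.16). As a verdict on its position, judged by how far the bond changes have come, the transition state is early.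

For the barrier itself, the geometry level gives a barrier in electronic energy above the complex of the two partners at B3LYP-D3(BJ)/def2-SVP in the gas phase that comes to 6.2 kcal/mol. A single-point energy on the same geometries yields a barrier in electronic energy above the complex of the two partners at ωB97M-V/def2-TZVP//B3LYP-D3(BJ)/def2-SVP in the gas phase that comes to 9.6 kcal/mol.

Beyond the top, the thing to check is where each new bond passes its midpoint. For the carbon-carbon bond, C5-C7 is half changed at 41% of the stretch of the path in which the bonds change. For the oxygen-carbon bond, O2-C8 is half changed at 62% of that stretch. Is there any intermediate between these two events? On that, the path runs in one stage.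

That leaves the question of sequence for the two ring-closing bonds, and the computed answer is that along the path C5-C7 changes before O2-C8.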